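In `C[C:6](=[CH2:2])[C:8](c1cccc([N+](=O)[O-])c1)=[N+:5]=[N-:3]>>C[C:6]1=[C:8](c2cccc([N+](=O)[O-])c2)[N:5]=[N:3][CH2:2]1`, one bond has to be made, C2-N3, and nothing is drawn as breaking outright. C2 is the methylene end of the vinyl unit, N3 is the terminal nitrogen of the diazo group, and the two are joined through C6, C8 and N5. The drawing also moves its double bonds: C2-C6 and N5-C8 each drop to a single bond and C6-C8 rises to a double bond. The methyl group stays on C6 and the nitrophenyl ring stays on C8. The product carries a five-membered ring.

As drawn, from left to right, this step is a 1,5-electrocyclisation of a vinyldiazo compound to a 3H-pyrazole.

Before any figure for this step is accepted, some things have to be pinned down. How high does the saddle point stand? From which minimum is that height counted? Which level of theory does the figure rest on? And where does the path end?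

To begin with the terms, the level is ωB97M-V/def2-TZVP//B3LYP-D3(BJ)/def2-SVP in the gas phase and the energies are given in electronic energy, unless something else is named; a barrier is counted from the reactant at its lowest located minimum. What is the height of the saddle point over that zero? For this step the calculation arrives at a barrier of 24.7 kcal/mol above the reactant at its lowest located minimum, in electronic energy at ωB97M-V/def2-TZVP//B3LYP-D3(BJ)/def2-SVP in the gas phase.

From where else can the count begin? The path has a minimum at its reactant end, and that point is a starting place of its own. The same saddle point then carries a barrier of 23.8 kcal/mol above the minimum at the reactant end of the path, in electronic energy at ωB97M-V/def2-TZVP//B3LYP-D3(BJ)/def2-SVP in the gas phase.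

What happens to the height when the geometries stay as they are and the level of theory changes? On the geometries optimised at B3LYP-D3(BJ)/def2-SVP, the saddle point's and those of the minima on both sides, the barrier in electronic energy above the reactant at its lowest located minimum in the gas phase comes to 23.4 kcal/mol at B3LYP-D3(BJ)/def2-SVP, 23.8 kcal/mol at B3LYP-D3(BJ)/def2-TZVP, 25.1 kcal/mol at ωB97X-D/6-311+G(d,p), 25.8 kcal/mol at ωB97X-D/def2-TZVP and 24.7 kcal/mol at ωB97M-V/def2-TZVP.

A careful reader asks next for each shift on its own, since a list of heights leaves the step from one level to another to be worked out. What does each of the other levels do to the barrier? Set against B3LYP-D3(BJ)/def2-SVP, B3LYP-D3(BJ)/def2-TZVP//B3LYP-D3(BJ)/def2-SVP moves the barrier, counted from the reactant at its lowest located minimum, by 0.4 kcal/mol, which counts as about the same, both in electronic energy in the gas phase. Next, set against B3LYP-D3(BJ)/def2-SVP, ωB97X-D/6-311+G(d,p)//B3LYP-D3(BJ)/def2-SVP raises the barrier, counted from the reactant at its lowest located minimum, by 1.7 kcal/mol, both in electronic energy in the gas phase. Then, set against B3LYP-D3(BJ)/def2-SVP, ωB97X-D/def2-TZVP//B3LYP-D3(BJ)/def2-SVP raises the barrier, counted from the reactant at its lowest located minimum, by 2.4 kcal/mol, both in electronic energy in the gas phase.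

That leaves the other end of the path, with the new ring in place. How does it lie against the open vinyldiazo compound? The step has a reaction energy between the minima at the two ends of the path, in electronic energy at B3LYP-D3(BJ)/def2-SVP in the gas phase that comes to -12.6 kcal/mol. This step shows a reaction energy between the minima at the two ends of the path, in electronic energy at ωB97M-V/def2-TZVP//B3LYP-D3(BJ)/def2-SVP in the gas phase that comes to -17.8 kcal/mol.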